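A: Start from the ring as drawn, `O=[C:2]1[CH2:5][CH2:3][O:7]1`. It has four ring atoms. C2 carries the carbonyl oxygen outside the ring and is bonded to the ring oxygen O7 and to the methylene C5. The other methylene, C3, joins C5 to O7.

B: And the fork?

A: Either pair of opposite ring bonds can go. On the loss of carbon dioxide path, `O=[C:2]1[CH2:5][CH2:3][O:7]1>>O=[C:2]=[O:7].[CH2:5]=[CH2:3]`, C5-C2 breaks and C3-O7 breaks. On the loss of a ketene path, `O=[C:2]1[CH2:5][CH2:3][O:7]1>>O=[C:2]=[CH2:5].[CH2:3]=[O:7]`, C5-C3 breaks and O7-C2 breaks. The fragments are `O=C=O` with `C=C` in one case, `C=C=O` with `C=O` in the other.

B: What would one say from the structures alone?

A: The forecaster reasoned that the ring oxygen could feed a lone pair toward the carbonyl carbon while its bond to the methylene stretches. It thought that this growing delocalization should stabilise the saddle point on the way to carbon dioxide. The forecaster judged that the carbonyl group would give no comparable help on the ketene side, and it expected charge to concentrate badly there. It also argued that the ketene products should be the less favourable pair. The forecaster expected that the carbon dioxide path would have the lower barrier, and it guessed a size for the gap.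

B: Then the convention for the energies.

A: Here barriers are counted from the reactant at its lowest located minimum; unless something else is named they are given in electronic energy, in the gas phase, at ωB97M-V/def2-TZVP//B3LYP-D3(BJ)/def2-SVP. On which barrier stands where, the blind forecast that the loss of carbon dioxide path would have the lower barrier holds: the barrier in electronic energy above the reactant at its lowest located minimum at ωB97M-V/def2-TZVP//B3LYP-D3(BJ)/def2-SVP in the gas phase on the loss of a ketene path, 59.9 kcal/mol, is higher than that on the loss of carbon dioxide path, 44.6 kcal/mol.

B: And the size of the difference?

A: By the computed barriers, the barrier in electronic energy above the reactant at its lowest located minimum at ωB97M-V/def2-TZVP//B3LYP-D3(BJ)/def2-SVP in the gas phase of the loss of a ketene path lies 15.3 kcal/mol above that of the loss of carbon dioxide path. As to the estimate, the blind forecast of 12.0 kcal/mol for the gap by which the loss of carbon dioxide path would lie below the other, both barriers taken in electronic energy above the reactant at its lowest located minimum at ωB97M-V/def2-TZVP//B3LYP-D3(BJ)/def2-SVP in the gas phase, came out 3.3 kcal/mol too small. The verdict between the two: the loss of carbon dioxide path is favoured over the loss of a ketene path, of the paths computed.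

B: Do the two product sides differ in energy as well?

A: In the calculation, the reaction energy in electronic energy between the separate, relaxed molecules of the two sides at ωB97M-V/def2-TZVP//B3LYP-D3(BJ)/def2-SVP in the gas phase on the loss of carbon dioxide path, -9.0 kcal/mol, is lower than that on the loss of a ketene path, 35.4 kcal/mol.

B: Now the two saddle points. What do bond order and charge mean here?

A: For both, the bond orders are of Wiberg's kind, in the IAO basis and the charges are IAO charges, at B3LYP-D3(BJ)/def2-SVP. Taking the carbon dioxide side, C3-O7 is further along than C5-C2 at the transition state of the loss of carbon dioxide path, and the transition state of the loss of carbon dioxide path is central.

B: And the ketene side?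

A: There O7-C2 and C5-C3 are about equally far along at the transition state of the loss of a ketene path, and the transition state of the loss of a ketene path is late. Set side by side, the synchronicity at the transition state of the loss of a ketene path, 0.98, is larger than that at the transition state of the loss of carbon dioxide path, 0.80.

B: How far have the breaking bonds come on average?

A: The bond orders say that the mean share of their change in bond order that the two breaking bonds have made at the transition state of the loss of carbon dioxide path, 59%, and that at the transition state of the loss of a ketene path, 63%, are about the same.

B: The charges on the ring atoms, then.

A: At the carbonyl carbon, the charge on C2 at the transition state of the loss of a ketene path, 0.48 e, is more negative than that at the transition state of the loss of carbon dioxide path, 0.60 e. At the ring oxygen, the charge on O7 at the transition state of the loss of a ketene path, -0.42 e, is more positive than that at the transition state of the loss of carbon dioxide path, -0.48 e. For the methylene next to the carbonyl group, the charge on C5 at the transition state of the loss of carbon dioxide path, -0.39 e, is more positive than that at the transition state of the loss of a ketene path, -0.46 e.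

B: And the charge on C3 at the transition state, set beside the barrier?

A: In this pair the lower barrier in electronic energy above the reactant at its lowest located minimum at ωB97M-V/def2-TZVP//B3LYP-D3(BJ)/def2-SVP in the gas phase goes with the more negative charge on C3 at the transition state.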